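`O=[C:9]=[CH:5]Cl.CC(C)(C)OC[CH:6]=[O:3]`

The forecaster reasoned that the two molecules should join in a thermal cycloaddition, a ketene adding across a carbonyl group.

Notes to self on what the drawing gives. Chlorine stands on C5, C9 carries the terminal oxygen, and the tert-butoxymethyl group stands on C6. C5-C6 and C9-O3 are the two new bonds, while C5-C9 and C6-O3 each drop to a single bond. The drawn product holds a four-membered ring.

The forecaster pictured a lone pair of O3 attacking an empty orbital on C9, and it reasoned that C5 would then swing in toward C6. The forecaster argued that the chlorine on C5 should make C9 more electrophilic and lower the barrier. The forecaster judged that neither group would be strongly activating, and it reasoned that with no catalyst nothing further would pull the barrier down. From those points the forecaster guessed a figure for the barrier above the complex of the two partners. At the transition state the forecaster expected C9-O3 to be the shorter and further formed bond, and it expected C5-C6 to trail. It guessed a length for each. The forecaster concluded from the average of the two bonds that the transition state would sit near the middle of the path and be central.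

Now the calculation. Partner A is `O=[C:9]=[CH:5]Cl`, which bears C5 and C9, and partner B is `CC(C)(C)OC[CH:6]=[O:3]`, which bears O3 and C6. Along the path the bonds change in one stage, and the saddle point carries a single imaginary frequency of 357i cm-1.

Geometry next, one new bond at a time. The optimised structure has a C5-C6 distance of 2.40 Å at the transition state. The forecast of 2.30 Å for C5-C6 was 0.10 Å too short, which counts as a hit. That pair of atoms finishes with a C5-C6 distance of 1.54 Å at the product end of the path. Turning to O3 and C9, the computed saddle point has a C9-O3 distance of 1.73 Å at the transition state. The forecast of 1.80 Å for C9-O3 was 0.07 Å too long, which counts as a hit. The path ends with a C9-O3 distance of 1.36 Å at the product end of the path.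

What moves in the saddle-point motion? Of the stretching of the two forming bonds in the imaginary mode, C5-C6 makes up 26%, and of the stretching of the two forming bonds in the imaginary mode, C9-O3 makes up 74%.

Lengths are one measure and bond orders are another, so I want both in these notes. By bond order is meant the Wiberg bond order in the IAO basis, by charge the IAO charge, at B3LYP-D3(BJ)/def2-SVP. How far have the bonds come at the saddle point? The bond order of C5-C6 at the transition state, 0.25, is smaller than that of C9-O3, 0.47. The other two changing bonds carry a bond order of 1.36 for C5-C9 at the transition state and a bond order of 1.45 for C6-O3. C5-C6 stands at 26% of its change in bond order, and C9-O3 stands at 45% of its change in bond order. The two forming bonds have made 35% of their change in bond order on average, with a synchronicity of 0.73 at the transition state. On the look of the saddle point, the blind forecast that the transition state would be central does not hold: the saddle point is early.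

Energies now, starting from the orbitals of the two molecules. What follows is electronic energy at ωB97M-V/def2-TZVP on geometries from B3LYP-D3(BJ)/def2-SVP in the gas phase wherever nothing else is named, with each barrier counted from the complex of the two partners. Partner A has the HOMO of partner A at -6.6 eV at B3LYP-D3(BJ)/def2-SVP and the LUMO of partner A at -2.2 eV at B3LYP-D3(BJ)/def2-SVP. Partner B has the HOMO of partner B at -6.8 eV at B3LYP-D3(BJ)/def2-SVP and the LUMO of partner B at -0.9 eV at B3LYP-D3(BJ)/def2-SVP. Crossing between the two, the gap from the HOMO of partner B to the LUMO of partner A at B3LYP-D3(BJ)/def2-SVP, 4.6 eV, is smaller than the gap from the HOMO of partner A to the LUMO of partner B at B3LYP-D3(BJ)/def2-SVP, 5.7 eV. As for the flow of charge, partner B has given up 0.09 e of charge at the transition state, and partner A has taken up 0.09 e of charge at the transition state.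

What does it cost to bring each partner into its saddle-point geometry? The electronic distortion energy of partner A at B3LYP-D3(BJ)/def2-SVP in the gas phase, 19.1 kcal/mol, is larger than that of partner B, 6.4 kcal/mol. The 19.1 kcal/mol of electronic energy to distort partner A, the 6.4 kcal/mol of electronic energy to distort partner B and the electronic interaction energy of -13.9 kcal/mol between them add up to the barrier of 11.6 kcal/mol in electronic energy above the separated molecules at B3LYP-D3(BJ)/def2-SVP in the gas phase.

The whole step carries a reaction energy in electronic energy between the minima at the two ends of the path at ωB97M-V/def2-TZVP//B3LYP-D3(BJ)/def2-SVP in the gas phase that comes to -30.5 kcal/mol. Last comes the height of the step itself, where the calculation arrives at a barrier of 21.7 kcal/mol in electronic energy above the complex of the two partners at ωB97M-V/def2-TZVP//B3LYP-D3(BJ)/def2-SVP in the gas phase. The blind forecast of 28.0 kcal/mol for the barrier in electronic energy above the complex of the two partners at ωB97M-V/def2-TZVP//B3LYP-D3(BJ)/def2-SVP in the gas phase was 6.3 kcal/mol too high.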